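`C[S:3]C.CC[C@H](C)[CH2:6][Br:8]`

Take the two reagents as drawn. The sulfur S3 in `CSC` carries two methyl groups. In `CC[C@H](C)[CH2:6][Br:8]` the bromine Br8 sits on C6, a plain methylene carbon, and the carbon right next to C6 is a stereocentre that bears a methyl group and an ethyl group. The whole change is written `C[S:3]C.CC[C@H](C)[CH2:6][Br:8]>>CC[C@H](C)[CH2:6][S+:3](C)C.[Br-:8]`. The step drawn here, read from left to right, is a bimolecular alkylation of a sulfide by an alkyl halide to a sulfonium salt. The new bond S3-C6 forms and C6-Br8 breaks, so the sulfur ends up bonded to three carbons with a positive charge, and the bromine leaves as bromide.

A chemist who sees only these drawings would expect the sulfur to come in at C6 from the side opposite the bromine. The forecaster reasoned that nothing in the structures pointed to an intermediate, so the path should run in a single stage through one transition state. That transition state should be central, with both bonds partly made and partly broken. The forecaster expected C6-Br8 to change before S3-C6, since a neutral nucleophile would be slow to bond strongly. For the height of the barrier, the forecaster pictured a neutral sulfide attacking a bromide with branching next to C6. It reasoned that this branching would hinder the sulfur and raise the barrier somewhat, while bromide should be a good leaving group.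

Now to the calculation. For everything that comes next, the level is B3LYP-D3(BJ)/ma-def2-SVP (with p functions on hydrogen) in a conductor-like polarizable continuum model of acetonitrile and the energies are given in electronic energy, unless something else is named; a barrier is counted from the complex of the two partners; the geometries were optimised in that medium too. Bond orders are Wiberg bond orders in the IAO basis. The blind forecast that the path would run in one stage holds: the path runs in one stage.

Keep an eye on S3, C6 and Br8, the three atoms that the drawing marks for change. 4% into the stretch of the path in which the bonds change, the electronic energy at B3LYP-D3(BJ)/ma-def2-SVP (with p functions on hydrogen) in a conductor-like polarizable continuum model of acetonitrile stands at 8.8 kcal/mol above the complex of the two partners; S3-C6 is 3.01 Å long (bond order 0.05), C6-Br8 is 2.14 Å long (0.86).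

Where does the transition state lie? The transition state comes at 44% of the stretch of the path in which the bonds change. On its position, the blind forecast that the transition state would be central holds: the two forming and breaking bonds have made 41% of their change in bond order at the transition state, on average: by that measure (under 40% early, over 60% late) it is central; where it lies on the way, in per cent of the stretch, is another measure.

How high is the climb? The calculation puts it at a barrier in electronic energy above the complex of the two partners at ωB97M-V/def2-TZVP//B3LYP-D3(BJ)/ma-def2-SVP (with p functions on hydrogen) in a conductor-like polarizable continuum model of acetonitrile that comes to 21.1 kcal/mol. The path's own figure is a barrier in electronic energy above the complex of the two partners at B3LYP-D3(BJ)/ma-def2-SVP (with p functions on hydrogen) in a conductor-like polarizable continuum model of acetonitrile that comes to 15.3 kcal/mol. The blind forecast of 23.0 kcal/mol for the barrier in electronic energy above the complex of the two partners at B3LYP-D3(BJ)/ma-def2-SVP (with p functions on hydrogen) in a conductor-like polarizable continuum model of acetonitrile lies 7.7 kcal/mol over the calculated value.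

On the sequence of the two bonds, the blind forecast that C6-Br8 would change before S3-C6 along the path has the numbers leaning for it: the bond orders put C6-Br8 ahead, though not by enough on every measure for a firm call.

Then back to C6 and its two neighbours S3 and Br8. 73% into the stretch of the path in which the bonds change, the electronic energy at B3LYP-D3(BJ)/ma-def2-SVP (with p functions on hydrogen) in a conductor-like polarizable continuum model of acetonitrile stands at 9.6 kcal/mol above the complex of the two partners; S3-C6 is 2.28 Å long (bond order 0.66), C6-Br8 is 2.80 Å long (0.15). The point at 73% of that stretch is not the path's end: its energy stands 19.9 kcal/mol above the minimum at the product end of the path. The step has a reaction energy of -10.3 kcal/mol in electronic energy between the minima at the two ends of the path at B3LYP-D3(BJ)/ma-def2-SVP (with p functions on hydrogen) in a conductor-like polarizable continuum model of acetonitrile.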